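The forecaster thought at once of a shift of the cyano group from one end of a three-atom frame to the other. The structures show as much: in `C/[CH:7]=[C:8](/O)[NH:6][C:2]#N` the cyano carbon C2 is bound to N6, and in `[H]/[N:6]=[C:8](\O)[C@H:7](C)[C:2]#N` it is bound to C7, with the hydroxy-bearing C8 between the two termini. C7-C2 forms and N6-C2 breaks. As drawn, C8-C7 drops to a single bond and N6-C8 rises to a double bond, and C7 becomes a stereocentre.

The forecaster reasoned that the migrating carbon would have to bridge the two termini across a ring of four atoms. It reasoned that the cyano carbon could carry partial negative charge while the rest of the molecule took up the positive part. The hydroxy group and the nitrogen lone pair were expected to stabilise that positive part, and the forecaster argued that this should make the shift cheaper than one in a plain hydrocarbon frame. The forecaster judged that the tight ring and the separation of charge without a surrounding medium would still make the step demanding, and its guessed barrier followed from weighing these two things. For the geometry, the forecaster pictured the migrating carbon hovering roughly evenly over both termini. It expected the breaking bond to be clearly stretched, and it expected the forming bond to be the longer of the two, because carbon-carbon bonding was thought to set in at longer range than the bond to nitrogen is lost. The forecaster assumed that the frame would have exchanged its bond orders about midway, so the transition state should be central.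

The calculation does locate a saddle point in which the reacting atoms form a ring of four atoms, and along the path the bonds change in one stage. The forming bond is taken up here as C7-C2 measuring 1.89 Å at the transition state, against C7-C2 measuring 1.47 Å at the product end of the path. The blind forecast of 2.20 Å for C7-C2 at the transition state was 0.31 Å too long. The bond to nitrogen starts as N6-C2 measuring 1.34 Å at the reactant end of the path, and the optimised saddle point has N6-C2 measuring 1.46 Å at the transition state. On this distance, the forecast of 2.00 Å for N6-C2 was 0.54 Å too long.

A convention is needed before the energies: unless something else is named, an energy here is an electronic energy at B3LYP-D3(BJ)/def2-SVP in the gas phase, and a barrier is counted from the minimum at the reactant end of the path. The climb to the saddle point comes out as a 55.2 kcal/mol barrier in electronic energy above the minimum at the reactant end of the path at B3LYP-D3(BJ)/def2-SVP in the gas phase. The blind forecast of 38.0 kcal/mol for the barrier in electronic energy above the minimum at the reactant end of the path at B3LYP-D3(BJ)/def2-SVP in the gas phase was 17.2 kcal/mol too low. The whole step has a reaction energy in electronic energy between the minima at the two ends of the path at B3LYP-D3(BJ)/def2-SVP in the gas phase that comes to -10.4 kcal/mol.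

What remains is the place of the saddle point along the path, and for that bond orders are Wiberg bond orders in the IAO basis and charges are IAO charges. In these terms, C7-C2 stands at 49% of its change in bond order at the transition state, and N6-C2 stands at 25% of its change in bond order. Within the frame the computed structure shows N6-C8 with a bond order of 1.43 and C8-C7 with a bond order of 1.13. The two forming and breaking bonds have made 37% of their change in bond order on average. As to position, the blind forecast that the transition state would be central does not hold: the saddle point is early.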